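How high is the barrier of this step, and what can I carry from it to a further step of the same kind?

Read the groups off the drawing, `CC(N)([C:9](N)=[O:3])[CH2:1][OH:8]>>CC(N)([CH:9](N)[OH:3])[CH:1]=[O:8]`: one unlabelled carbon bears a methyl group, an amino group, the carbon C1 and the carbon C9. The steps classed with this one are steps that start from one molecule, taken from two public data sets and computed anew; they share one pattern of bonds with it: a carbon-hydrogen bond forms, a hydrogen-oxygen bond forms, a carbon-hydrogen bond breaks, a hydrogen-oxygen bond breaks, a carbon-oxygen single bond becomes a double bond and a carbon-oxygen double bond becomes a single bond. For the class it counts which bonds change and which of them share an atom, nothing else in the molecule; no member has more than 10 non-hydrogen atoms.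

The reactant is one molecule with a hydroxymethyl group and a primary amide group on that same carbon. C1 is the hydroxymethyl carbon: it bears two hydrogens, H1 among them, and a single bond to O8, and O8 bears H8. C9 is the amide carbon: it bears an amino group and a double bond to O3. H1 and H8 are the two hydrogens that change partners. C1-H1 breaks and C9-H1 forms. O8-H8 breaks and O3-H8 forms. C1-O8 rises to a double bond, and C9-O3 drops to a single bond. At the saddle point the reacting atoms C1, H1, C9, O3, H8 and O8 form a ring of six atoms. The product has an aldehyde group at C1, which now bears one hydrogen, and C9 now bears the former H1, the amino group and a hydroxyl group.

Both barriers count from the minimum at the reactant end of the path, at B3LYP-D3(BJ)/def2-SVP, with geometries and harmonic frequencies of that level, as an ideal gas at 298.15 K and 1 atm; in this class one molecule passes through the saddle point. A Gibbs free energy of activation adds to the electronic barrier the changes in zero-point energy, thermal enthalpy and, times minus the temperature, entropy. -4.4 kcal/mol: that is the correction of this step, whose barrier is 65.4 kcal/mol in electronic energy and 61.0 kcal/mol in free energy. In the 76 steps counted for this class the median correction is -3.2 kcal/mol, four in five from -4.3 kcal/mol to -2.5 kcal/mol; this step's correction lies under that range. On a further step of the class take 3.2 kcal/mol off the electronic barrier and keep a margin of 1.1 kcal/mol: that held in at least four of five counted steps. The rule's answer for this step is 62.2 kcal/mol, the calculated barrier 61.0 kcal/mol; they part by 1.2 kcal/mol: outside the margin.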